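`[CuH:4]<-1(<-[CH2:2]=[CH:1]1CN([C@@H](c1ccc(OC)cc1)C)CCN1CCN(CC1)C)<-[C]1N(C)C(=C(C)N1C)C`

The organic partner is a tertiary allylic amine, held side-on on Cu4 through its end alkene, the pair C1-C2. Here is the whole step, from the alkene hydride complex to the copper alkyl: `[CuH:4]<-1(<-[CH2:2]=[CH:1]1CN([C@@H](c1ccc(OC)cc1)C)CCN1CCN(CC1)C)<-[C]1N(C)C(=C(C)N1C)C>>[Cu:4]([CH2:2][CH2:1]CN(CCN1CCN(C)CC1)[C@H](C)c1ccc(OC)cc1)<-[C]1N(C(=C(N1C)C)C)C`

C2 is the terminal methylene of that alkene, and C1 carries the methylene that leads to the amine nitrogen. That nitrogen also bears a benzylic stereocentre, with a methyl group and a methoxyphenyl ring on it, and an ethylene chain ending in a saturated diamine ring capped by a methyl group. All of this periphery comes through the step unchanged. Cu4 also holds H4 as a hydride. The ligands of Cu4 at the start include a tetramethyl imidazolylidene carbene. That carbene stays on Cu4 from start to end. As drawn, C1-H4 forms while Cu4-H4 and Cu4-C1 break. Afterwards, a saturated chain of methylenes runs from Cu4 to the amine nitrogen. The change drawn is an insertion of an alkene into a copper-hydrogen bond that leaves copper on the end carbon.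

The drawing leaves some questions open. Who settled which way the hydrogen adds? The direction of addition was fixed by the drawing and not chosen by the calculation, and the direction that puts Cu4 on C1 is not told here. Did any other part of the molecule get a turn? No other reactive group of the molecule was examined. Which spin state applies? All three points were calculated with paired spins, as a singlet.

Now for the numbers, taken in order along the step. Geometries and energies were produced by OrbMol v2, a neural network potential; it was trained to reproduce ωB97M-V/def2-TZVPD, and a small network, taught at that level on copper hydride insertions that leave copper on the inner carbon and on like steps at other metals, but on none that leave copper on the end carbon, corrected both geometries and energies.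

Has H4 left copper by the top of the barrier? In the starting form Cu4-H4 is 1.58 Å, at the top of the barrier 1.62 Å. Has Cu4 let go of C1 by then? In the starting form Cu4-C1 is 2.05 Å, at the top of the barrier 2.04 Å. How far has H4 got on its way to C1? C1-H4 comes to 1.61 Å at the top of the barrier. What happens to the alkene itself? C1-C2 goes from 1.38 Å in the starting form to 1.45 Å at the top of the barrier. And what about the final form, can I quote its geometry too? No bond lengths are given for the end, as too few were checked.

Next come the energies. Barriers are counted from the starting form, as gas-phase electronic energy. Getting over the top costs a 13.0 kcal/mol barrier. The barrier comes from one initial conformer. The end lies 19.9 kcal/mol below the start. Does the moving hydrogen add a correction to these figures? Electronic energies hold no zero-point energy, while a hydrogen moves in this step. Finally, what about the neighbours of this step in the catalytic sequence? The earlier and later steps of the cycle were left out.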